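As drawn, the groups at the reacting atoms can be read from `COc1ccc(S(=O)(=O)N2C(=O)/C(=C3\SC(=S)N(C[CH:3]=[CH2:4])C3=O)c3ccccc32)cc1.C1CCC([C:9]#[N+:6][O-:8])CC1>>COc1ccc(S(=O)(=O)N2C(=O)/C(=C3\SC(=S)N(C[C@H:3]4[CH2:4][C:9](C5CCCCC5)=[N:6][O:8]4)C3=O)c3ccccc32)cc1`. In the substrate, C4 is a methylene end, and C3 carries one hydrogen and a methylene group. That methylene group joins C3 to a ring nitrogen flanked by a carbonyl carbon and a thiocarbonyl carbon. The same ring has an exocyclic carbon-carbon double bond to a second ring, whose nitrogen carries a methoxyphenyl sulfonyl group. No heteroatom sits directly on C3 or C4. In the cyclohexyl nitrile oxide, C9 bears the cyclohexyl group and is triply bonded to N6. N6 has a formal positive charge and is joined to O8, which has a formal negative charge.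

In kind, the step is a cycloaddition of a nitrile oxide to a terminal alkene.

Two bonds form, C4-C9 and C3-O8. C4-C3 drops to a single bond, and C9-N6 is drawn as a double bond in the product. The product carries a new five-membered ring with its oxygen and nitrogen side by side.

The forecaster was shown the structures, the changing bonds, the method and the questions, but no number. The forecaster reasoned that the methylene spacer should leave the alkene behaving like an ordinary monosubstituted one. It judged that the cyclohexyl group would not hinder the approach to C4. The forecaster reasoned that bending the linear dipole would cost energy that early bond formation would repay only in part. It also argued that the large substrate should hold the nitrile oxide by dispersion and dipolar contacts, and that losing some of these at the saddle point should raise the barrier. The forecaster expected carbon-carbon bond formation to run ahead at the saddle point. The forecaster reasoned that C3-O8 should be the longer bond there, because C3 bears the substituent. OrbMol v2 (a neural network potential) provided both geometries and energies. The potential was fitted to ωB97M-V with def2-TZVPD. Geometries and energies both carry a correction from a small network trained on similar steps at the potential's target DFT level.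

What remains is the geometry of the transition state and its height. The optimised structure has 2.19 Å for C4-C9 and 2.22 Å for C3-O8 in the transition structure. On the carbon-carbon contact, the guess of 2.23 Å for C4-C9 lay 0.04 Å too long. The forecast of 2.36 Å for C3-O8 proved 0.14 Å too long. For comparison, the calculation returns C4-C9 at 1.51 Å in the path's last minimum, beside a C3-O8 distance of 1.44 Å at the product end.

Charges and Wiberg bond orders are from GFN2-xTB. The two new bonds appear with C4-C9 with a bond order of 0.27 at the saddle point and C3-O8 with a bond order of 0.21. Among the bonds present in the reactants, the computation gives C4-C3 with a bond order of 1.68, C9-N6 with a bond order of 2.11 and N6-O8 with a bond order of 1.36.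

The energies come next. The zero is the complex of the two partners, in gas-phase electronic energy. For this step the computation returns a 19.4 kcal/mol barrier. The blind guess of 15.0 kcal/mol for the barrier turned out 4.4 kcal/mol too low. The step closes with an energy change of -43.0 kcal/mol, from the first minimum to the last. The start is one located arrangement of the partners, in one conformer, which need not be the lowest.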